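`C[C:8](C)([C:4]#N)[C:1](C)(C)[CH:7]=O`

At the saddle point the reacting atoms C1, C8, C4 and C7 form a ring of four atoms, and every bond that changes lies in that ring. The starting molecule `C[C:8](C)([C:4]#N)[C:1](C)(C)[CH:7]=O` carries two neighbouring quaternary carbons. C8 bears two methyl groups and the cyano carbon C4; C1 bears two methyl groups and the aldehyde carbon C7. The whole step is `C[C:8](C)([C:4]#N)[C:1](C)(C)[CH:7]=O>>C[C:8](C)=[C:1](C)C.N#[C:4][CH:7]=O`. Reading the drawn structures, C1-C7 breaks and C8-C4 breaks, which frees the cyano group and the formyl group from the carbon backbone. C7-C4 forms, joining these two groups into the small product `N#CC=O`. C1-C8 rises to a double bond, and what remains of the backbone is the alkene `CC(C)=C(C)C` with its four methyl groups. Two single bonds between carbon atoms are given up, one new single bond between carbon atoms is made, and one single bond becomes a double bond.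

How high is the barrier of such an exchange within a ring of four atoms? How does the number differ from one level of theory to another? What do the same levels give for the reaction energy? A convention is needed for the energies: barriers are counted from the minimum at the reactant end of the path; unless something else is named they are given in electronic energy, in the gas phase, at B3LYP-D3(BJ)/def2-SVP. The saddle point and the minima on both sides of it were optimised at that level, and every other level enters as a single point on those structures.

For the elimination of the cyano and formyl groups, the barrier in electronic energy above the minimum at the reactant end of the path in the gas phase, always with the saddle point and the minima on both sides as optimised at B3LYP-D3(BJ)/def2-SVP, comes to 67.4 kcal/mol at B3LYP-D3(BJ)/def2-SVP, 67.3 kcal/mol at B3LYP/def2-SVP, 72.6 kcal/mol at M06-2X/def2-TZVP and 71.7 kcal/mol at ωB97M-V/def2-TZVP. Taking the levels by name, going from B3LYP-D3(BJ)/def2-SVP to B3LYP/def2-SVP//B3LYP-D3(BJ)/def2-SVP, in electronic energy in the gas phase, moves the barrier, counted from the minimum at the reactant end of the path, by 0.1 kcal/mol, which counts as about the same. With the next level, going from B3LYP-D3(BJ)/def2-SVP to M06-2X/def2-TZVP//B3LYP-D3(BJ)/def2-SVP, in electronic energy in the gas phase, raises the barrier, counted from the minimum at the reactant end of the path, by 5.1 kcal/mol. For the remaining level, going from B3LYP-D3(BJ)/def2-SVP to ωB97M-V/def2-TZVP//B3LYP-D3(BJ)/def2-SVP, in electronic energy in the gas phase, raises the barrier, counted from the minimum at the reactant end of the path, by 4.2 kcal/mol.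

The second quantity is the energy of the alkene and its small partner against the starting molecule. At the geometry's own level the calculation finds a 24.2 kcal/mol reaction energy in electronic energy between the minima at the two ends of the path at B3LYP-D3(BJ)/def2-SVP in the gas phase. The single points then yield a 22.2 kcal/mol reaction energy in electronic energy between the minima at the two ends of the path at B3LYP/def2-SVP//B3LYP-D3(BJ)/def2-SVP in the gas phase. Next in the series stands a 28.7 kcal/mol reaction energy in electronic energy between the minima at the two ends of the path at M06-2X/def2-TZVP//B3LYP-D3(BJ)/def2-SVP in the gas phase. The series closes with a 29.4 kcal/mol reaction energy in electronic energy between the minima at the two ends of the path at ωB97M-V/def2-TZVP//B3LYP-D3(BJ)/def2-SVP in the gas phase.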